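Student: When somebody quotes "the barrier" for the hydrogen shift in `[CH:4]1=[CH:7]C[CH2:8][C:9](c2ccccn2)=[CH:5]1`, which number do they mean?

Tutor: Begin with the drawing. The reactant is a six-membered carbon ring that carries a pyridyl group on C9. C9 is double-bonded to C5, C4 is double-bonded to C7, and C8, the saturated neighbour of C9, bears H8. The product is `[CH:4]1=[CH:5][C:9](c2ccccn2)=[CH:8]C[CH2:7]1`. On the way there H8-C8 breaks and H8-C7 forms. C8-C9 rises to a double bond and C9-C5 drops to a single bond. C5-C4 rises to a double bond and C4-C7 drops to a single bond. The pyridyl group stays on C9 throughout.

The forecaster reasoned that the hydrogen would cross in one pericyclic event and that stretching its bond to carbon should be costly. It thought that the pyridyl group would help only weakly through conjugation. For the reaction energy, the forecaster argued that the pyridyl group would move from the end of the diene to an inner position. It expected cross conjugation to stabilise slightly less than a linear chain, so the step should be close to thermoneutral and marginally uphill.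

Now a convention is needed: the level is ωB97M-V/def2-TZVP//B3LYP-D3(BJ)/def2-SVP in the gas phase and the energies are given in electronic energy, unless something else is named; a barrier is counted from the reactant at its lowest located minimum. Under that convention the saddle point stands behind a 45.3 kcal/mol barrier in electronic energy above the reactant at its lowest located minimum at ωB97M-V/def2-TZVP//B3LYP-D3(BJ)/def2-SVP in the gas phase. On the height of the climb, the blind forecast of 39.0 kcal/mol for the barrier in electronic energy above the reactant at its lowest located minimum at ωB97M-V/def2-TZVP//B3LYP-D3(BJ)/def2-SVP in the gas phase lies 6.3 kcal/mol under the calculated value. Turning to the two sides of the step, the products give a 1.0 kcal/mol reaction energy in electronic energy between the separate, relaxed molecules of the two sides at ωB97M-V/def2-TZVP//B3LYP-D3(BJ)/def2-SVP in the gas phase. The blind forecast of 1.5 kcal/mol for the reaction energy in electronic energy between the separate, relaxed molecules of the two sides at ωB97M-V/def2-TZVP//B3LYP-D3(BJ)/def2-SVP in the gas phase lies 0.5 kcal/mol over the calculated value and counts as a hit.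

Next, the starting point of the count. Followed back from the saddle point, the path gives a 45.3 kcal/mol barrier in electronic energy above the minimum at the reactant end of the path at ωB97M-V/def2-TZVP//B3LYP-D3(BJ)/def2-SVP in the gas phase.

Then the level of theory, with the geometries kept: the barrier in electronic energy above the reactant at its lowest located minimum in the gas phase, always with the saddle point and the minima on both sides as optimised at B3LYP-D3(BJ)/def2-SVP, comes to 44.4 kcal/mol at B3LYP-D3(BJ)/def2-SVP, 45.2 kcal/mol at B3LYP-D3(BJ)/def2-TZVP, 45.6 kcal/mol at ωB97X-D/def2-SVP and 45.3 kcal/mol at ωB97M-V/def2-TZVP. For the basis set, in electronic energy in the gas phase, the change from B3LYP-D3(BJ)/def2-SVP to B3LYP-D3(BJ)/def2-TZVP//B3LYP-D3(BJ)/def2-SVP moves the barrier, counted from the reactant at its lowest located minimum, by 0.8 kcal/mol, which counts as about the same. For the other functional, in electronic energy in the gas phase, the change from B3LYP-D3(BJ)/def2-SVP to ωB97X-D/def2-SVP//B3LYP-D3(BJ)/def2-SVP raises the barrier, counted from the reactant at its lowest located minimum, by 1.2 kcal/mol.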